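`C/[CH:7]=[CH:9]/[CH:8]=[CH:5]/C#N.FC(F)(F)[CH:6]=[O:3]`

Start with the bonds, class. C5-C6 forms and C7-O3 forms; these are the two new bonds. Inside the diene, C5-C8 drops to a single bond, C9-C7 drops to a single bond, and C8-C9 rises to a double bond. In the aldehyde, C6-O3 drops to a single bond.

Who are the partners? The diene is `C/[CH:7]=[CH:9]/[CH:8]=[CH:5]/C#N`, with a methyl group on C7 and a cyano group on C5. The aldehyde is `FC(F)(F)[CH:6]=[O:3]`, with a trifluoromethyl group on C6. The product is `C[C@@H:7]1[CH:9]=[CH:8][C@H:5](C#N)[C@H:6](C(F)(F)F)[O:3]1`. At the saddle point the reacting atoms form a ring of six atoms, and its shape is endo.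

Now you need an energy, and an energy always belongs to some level. Here is the convention: the level is B3LYP-D3(BJ)/def2-SVP in the gas phase and the energies are given in electronic energy, unless something else is named; a barrier is counted from the separated molecules. The saddle point and the minima on both sides were optimised at that level, and every other level is a single point on those structures.

What is open? How high is the barrier at the geometry's own level? What does each other level give for it? And by how much does each differ from the first?

Take the barriers, one level after another. For the geometry's own level the calculation finds a barrier in electronic energy above the separated molecules at B3LYP-D3(BJ)/def2-SVP in the gas phase that comes to 12.3 kcal/mol. Next in the row stands a barrier in electronic energy above the separated molecules at B3LYP-D3(BJ)/6-31G(d)//B3LYP-D3(BJ)/def2-SVP in the gas phase that comes to 12.3 kcal/mol. Then you have a barrier in electronic energy above the separated molecules at B3LYP-D3(BJ)/def2-TZVP//B3LYP-D3(BJ)/def2-SVP in the gas phase that comes to 17.6 kcal/mol. After these comes a barrier in electronic energy above the separated molecules at B3LYP/def2-SVP//B3LYP-D3(BJ)/def2-SVP in the gas phase that comes to 21.0 kcal/mol. Beside it you can write a barrier in electronic energy above the separated molecules at B3LYP/6-31G(d)//B3LYP-D3(BJ)/def2-SVP in the gas phase that comes to 21.0 kcal/mol. The closing entry is a barrier in electronic energy above the separated molecules at PBE0-D3(BJ)/def2-SVP//B3LYP-D3(BJ)/def2-SVP in the gas phase that comes to 10.5 kcal/mol.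

What about the reaction energy? For the geometry's own level you get a reaction energy in electronic energy between the separate, relaxed molecules of the two sides at B3LYP-D3(BJ)/def2-SVP in the gas phase that comes to -26.9 kcal/mol.

Now the shifts, in the same order of levels. Set against B3LYP-D3(BJ)/def2-SVP, B3LYP-D3(BJ)/6-31G(d)//B3LYP-D3(BJ)/def2-SVP moves the barrier, counted from the separated molecules, by 0.0 kcal/mol, which counts as about the same, both in electronic energy in the gas phase. Set against B3LYP-D3(BJ)/def2-SVP, B3LYP-D3(BJ)/def2-TZVP//B3LYP-D3(BJ)/def2-SVP raises the barrier, counted from the separated molecules, by 5.4 kcal/mol, both in electronic energy in the gas phase. Set against B3LYP-D3(BJ)/def2-SVP, B3LYP/def2-SVP//B3LYP-D3(BJ)/def2-SVP raises the barrier, counted from the separated molecules, by 8.7 kcal/mol, both in electronic energy in the gas phase. Set against B3LYP-D3(BJ)/def2-SVP, B3LYP/6-31G(d)//B3LYP-D3(BJ)/def2-SVP raises the barrier, counted from the separated molecules, by 8.8 kcal/mol, both in electronic energy in the gas phase. Set against B3LYP-D3(BJ)/def2-SVP, PBE0-D3(BJ)/def2-SVP//B3LYP-D3(BJ)/def2-SVP lowers the barrier, counted from the separated molecules, by 1.8 kcal/mol, both in electronic energy in the gas phase.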